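`CCCC[c:9]1[n:1][n:8][n:7](C)[n:2]1>>CCCC[C:9]#[N+:2][N-:7]C.[N:1]#[N:8]`

`C[n:7]1[n:8][n:1][c:9](CC(F)F)[n:2]1>>C[N-:7][N+:2]#[C:9]CC(F)F.[N:8]#[N:1]`

The two reactions drawn here belong to one class: read from left to right, each is a loss of dinitrogen from a 2-substituted tetrazole to a nitrile imine.

One group separates the two structures: the propyl member has a propyl group where the difluoromethyl member has a difluoromethyl group. Each reactant is a tetrazole, a five-membered ring of four nitrogens and one carbon. Going round the ring from the carbon, C9, the atoms run N1, N8, N7, N2 and back to C9, and N7 carries a methyl group. C9 carries a methylene group, and the changed group hangs on that methylene. It therefore stands one carbon away from C9, on an atom that neither gains nor loses a bond in the reaction. Both reactions do the same thing to the ring. C9-N1 breaks and N7-N8 breaks, no new bond joins atoms that were apart, and the ring opens. N1 and N8 leave as dinitrogen, with N8-N1 drawn as a triple bond. The other product is a nitrile imine, an open chain running from the side chain through C9 and N2 to N7. C9-N2 is drawn there as a triple bond, N2 carries a positive formal charge, N7 carries a negative one, and the methyl group stays on N7.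

No structure is optimised anew for the other kind of energy: geometries and harmonic frequencies are those of B3LYP-D3(BJ)/def2-SVP; every barrier below is computed at B3LYP-D3(BJ)/def2-SVP in the gas phase; the two barriers have the same kind of zero: the reactant at its lowest located minimum; no lower barrier is named where the two lie within 1.0 kcal/mol; a free energy here means 298.15 K and an ideal gas at 1 atm for every molecule. In electronic energy one finds a barrier of 44.0 kcal/mol for the propyl member and of 45.6 kcal/mol for the difluoromethyl member; between the two lies a gap of 1.6 kcal/mol, the propyl member being the lower. The propyl member comes to a barrier of 39.7 kcal/mol in free energy, the difluoromethyl member to one of 40.6 kcal/mol, a gap of 0.9 kcal/mol: too close to call. Between electronic energy and free energy the two barriers move by -4.3 kcal/mol (the propyl member) and -5.0 kcal/mol (the difluoromethyl member); the gap between the two, counted as the difluoromethyl member's barrier less the propyl member's, changes from +1.6 kcal/mol to +0.9 kcal/mol, by 0.7 kcal/mol. Among 46 counted pairs that 46 reactions of the class form, 4.7 kcal/mol is the median size of a barrier's move and 0.2 kcal/mol that of a gap's; eight of ten gaps move by 0.6 kcal/mol or less; among the 30 pairs with a called gap in electronic energy the order is the same in free energy for 25, the other way round for none and too close to call for 5; this pair is among those counted. Turning to a further pair of the class, the gap in electronic energy carries over to free energy as it is, within 0.6 kcal/mol in eight cases of ten; against a gap's 0.2 kcal/mol, a barrier's own median move is 4.7 kcal/mol: twice as much or more; how true the harmonic treatment is lies outside these numbers. This pair's gap moves by 0.7 kcal/mol, beyond the allowance of 0.6 kcal/mol; the pair's order, called in electronic energy, comes too close to call in free energy.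

How often such an estimate holds was counted on some computed cases of the class; for further cases it may hold less often.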